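Student: How high is the barrier for `O=c1o[cH:9][cH:4][cH:8][cH:6]1.O=[N+]([O-])[CH:7]=[CH2:1]>>O=C1O[C@@H:9]2[CH:4]=[CH:8][C@H:6]1[CH2:1][C@@H:7]2[N+](=O)[O-]`, and how far does that number differ from one level of theory to another?

Tutor: Start with the bonds. C6-C1 and C9-C7 have to be made, and those two new bonds tie the two molecules to each other. C1-C7 drops to a single bond, C4-C9 drops to a single bond, C6-C8 drops to a single bond, and C8-C4 rises to a double bond. The atoms C6, C1, C7, C9, C4 and C8 then stand in a new six-membered ring of the product, bridged by the ring oxygen and the carbonyl carbon that link C9 to C6, and the nitro group stays on C7.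

As drawn, from left to right, this step is a Diels-Alder reaction of a 2-pyrone with an alkene.

The saddle point and the minima on both sides were optimised at B3LYP-D3(BJ)/def2-SVP. Every other level below is a single point on those same structures. So two questions stand open for each level: what does it cost to reach the saddle point, and what energy separates the two sides?

The level is B3LYP-D3(BJ)/def2-SVP in the gas phase, the energies are given in electronic energy and a barrier is counted from the separated molecules, unless something else is named. For the structures' own level, the calculation arrives at a 14.1 kcal/mol barrier at B3LYP-D3(BJ)/def2-SVP in the gas phase, in electronic energy, above the separated molecules. The two sides are separated by a reaction energy of -26.9 kcal/mol at B3LYP-D3(BJ)/def2-SVP in the gas phase, in electronic energy, between the separate, relaxed molecules of the two sides.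

Now take the dispersion term away from the energy. What remains is a 23.7 kcal/mol barrier at B3LYP/def2-SVP//B3LYP-D3(BJ)/def2-SVP in the gas phase, in electronic energy, above the separated molecules. The two sides then stand at a reaction energy of -18.7 kcal/mol at B3LYP/def2-SVP//B3LYP-D3(BJ)/def2-SVP in the gas phase, in electronic energy, between the separate, relaxed molecules of the two sides. At B3LYP-D3(BJ)/def2-SVP, in electronic energy, the D3(BJ) dispersion term lowers the barrier, counted from the separated molecules, by 9.6 kcal/mol.

The next two levels share their name and differ from each other in basis set. Take one of them: here the saddle point lies at a 16.2 kcal/mol barrier at M06-2X/6-311+G(d,p)//B3LYP-D3(BJ)/def2-SVP in the gas phase, in electronic energy, above the separated molecules. Its energy between the two sides is a reaction energy of -30.9 kcal/mol at M06-2X/6-311+G(d,p)//B3LYP-D3(BJ)/def2-SVP in the gas phase, in electronic energy, between the separate, relaxed molecules of the two sides. Going from B3LYP-D3(BJ)/def2-SVP to M06-2X/6-311+G(d,p)//B3LYP-D3(BJ)/def2-SVP, in electronic energy in the gas phase, raises the barrier, counted from the separated molecules, by 2.1 kcal/mol.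

Its partner yields an 18.6 kcal/mol barrier at M06-2X/def2-TZVP//B3LYP-D3(BJ)/def2-SVP in the gas phase, in electronic energy, above the separated molecules. Between the two sides it yields a reaction energy of -27.7 kcal/mol at M06-2X/def2-TZVP//B3LYP-D3(BJ)/def2-SVP in the gas phase, in electronic energy, between the separate, relaxed molecules of the two sides. Going from B3LYP-D3(BJ)/def2-SVP to M06-2X/def2-TZVP//B3LYP-D3(BJ)/def2-SVP, in electronic energy in the gas phase, raises the barrier, counted from the separated molecules, by 4.5 kcal/mol.

Two levels remain, and each has a dispersion term in its name. One of them comes to an 11.2 kcal/mol barrier at PBE0-D3(BJ)/def2-SVP//B3LYP-D3(BJ)/def2-SVP in the gas phase, in electronic energy, above the separated molecules. For the whole step it comes to a reaction energy of -37.2 kcal/mol at PBE0-D3(BJ)/def2-SVP//B3LYP-D3(BJ)/def2-SVP in the gas phase, in electronic energy, between the separate, relaxed molecules of the two sides. Going from B3LYP-D3(BJ)/def2-SVP to PBE0-D3(BJ)/def2-SVP//B3LYP-D3(BJ)/def2-SVP, in electronic energy in the gas phase, lowers the barrier, counted from the separated molecules, by 2.9 kcal/mol.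

The last level in our round finds a 21.9 kcal/mol barrier at ωB97X-D/def2-TZVP//B3LYP-D3(BJ)/def2-SVP in the gas phase, in electronic energy, above the separated molecules. For the whole step it finds a reaction energy of -27.6 kcal/mol at ωB97X-D/def2-TZVP//B3LYP-D3(BJ)/def2-SVP in the gas phase, in electronic energy, between the separate, relaxed molecules of the two sides. Going from B3LYP-D3(BJ)/def2-SVP to ωB97X-D/def2-TZVP//B3LYP-D3(BJ)/def2-SVP, in electronic energy in the gas phase, raises the barrier, counted from the separated molecules, by 7.8 kcal/mol.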